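In `COC(=O)[C:3]#[N+:5][N-:9]C.CO[C:4]#[CH:7]>>COC(=O)[c:3]1[n:5][n:9](C)[cH:7][c:4]1OC`, the bonds to be made are C3-C4 and N9-C7, and no atom leaves its partner.

The step drawn here, read from left to right, is a 1,3-dipolar cycloaddition of a nitrile imine to an alkyne.

What does the nitrile imine bring to these bonds? In `C[N-:9][N+:5]#[C:3]C(=O)OC` the chain runs C3, N5, N9. C3 carries the methyl ester group and is drawn with a triple bond to N5, which bears a formal positive charge. N9 bears the formal negative charge and a methyl group.

What does the alkyne bring? In `[CH:7]#[C:4]OC`, C4 carries a methoxy group and C7 carries a hydrogen, with a triple bond drawn between these two carbons.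

What do the new bonds close? In `COC(=O)[c:3]1[n:5][n:9](C)[cH:7][c:4]1OC` a five-membered ring runs through C3, N5, N9, C7 and C4, with its two nitrogens adjacent. The ester group and the methoxy group stand on neighbouring ring carbons, C3 and C4. The product is drawn with no formal charges, and C3-N5 and C4-C7 are now ring bonds.

No structure was relaxed in a solvent model: each such model acts on the gas-phase geometries as they are; one level serves throughout, B3LYP-D3(BJ)/def2-SVP, and the energies are electronic; the zero of every barrier is the separated molecules.

The barrier of this step is 5.9 kcal/mol in the gas phase, 6.9 kcal/mol in a conductor-like polarizable continuum model of toluene, and the shift is +1.0 kcal/mol.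

Taking the 341 counted steps of the class together, eight of ten shifts lie from +0.8 kcal/mol to +1.7 kcal/mol, around a median of +1.2 kcal/mol; this step, itself counted, lies within that span.

As for a further step of this class, the class's rule gives that step's barrier in the conductor-like model of toluene as the one in the gas phase plus 1.2 kcal/mol, plus or minus 0.5 kcal/mol (so far does the span reach from its median); the margin is on the shift alone, not on how true the continuum model is.

On the present step 5.9 kcal/mol plus 1.2 kcal/mol comes out at 7.1 kcal/mol; the calculation in the conductor-like model of toluene gives 6.9 kcal/mol; the gap, 0.2 kcal/mol, lies inside the margin; without the 1.2 kcal/mol of the rule the gap is 1.0 kcal/mol.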